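In `C([CH:8]=[O:2])[C@@H]1[C@]2(CCCC(C)(C)[C@@H]2CC(=O)C1=C)C.[CH:7]1=[C:6]([N:1]2[C@@H](CCC2)[C:3]([OH:10])=O)CCCC1>>C1CCC(C)([C@H]2[C@]1([C@H](C(C(=O)C2)=C)C[C@H:8]([C@H:7]1CCCC/[C:6]1=[N+:1]1/[C@H]([C:3](=O)[O-:10])CCC1)[OH:2])C)C` the bonds to be made are C8-C7 and O2-H10, and the bond to be broken is H10-O10. The change drawn is an addition of a proline enamine to an aldehyde. C8 is the aldehyde carbon of the substrate and bears O2. C7 is a ring carbon of the cyclohexanone proline enamine, double-bonded to C6, and C6 bears N1, the nitrogen of the proline ring. H10 is bonded to O10 of the carboxylic acid group. Between the two sides of the equation, C6-C7 becomes single, N1-C6 turns into a double bond and C8-O2 becomes a single bond. In the product N1 carries a positive formal charge and O10 a negative one, C8 bears the hydroxyl group made of O2 and the former H10, and C8 and C7 are both drawn as stereocentres.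

How high is the saddle point between these two sides? How far does that figure depend on the kind of energy quoted, and on the zero from which it is counted? For the figures here, numbers mean gas-phase electronic energy, measured from the separate molecules, save where noted. Both energies and geometries were computed with a neural network potential named OrbMol v2. This step has a barrier that comes to 3.1 kcal/mol above the separate molecules, in electronic energy. The barrier rests on one initial conformer.

The next kind of energy to place is free energy. Each vibration is treated there as lying between an oscillator and a free rotor, closer to the rotor the softer the vibration. In free energy (low modes after Grimme, at 298 K and 1 atm), the barrier counted from the separated molecules lies 15.8 kcal/mol above its value in electronic energy. The saddle point then carries a barrier that comes to 18.9 kcal/mol above the separate molecules, in free energy.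

From where is the barrier counted? Two partners offer two zeros: the molecules apart, and the pair that they form once they have come together. From the complex of the two partners the electronic barrier is 13.0 kcal/mol higher than from the isolated molecules. The step then has a barrier that comes to 16.1 kcal/mol above the partners' complex, in electronic energy. Beside it stands a barrier that comes to 16.5 kcal/mol above the two partners' complex, in free energy.

The reaction has a reaction energy of -1.1 kcal/mol between the two end minima (a count that starts at the reactant complex), in electronic energy. The potential was built to copy ωB97M-V in def2-TZVPD. The energy of the saddle point was lowered by three tenths of a kcal/mol, to match DFT on related steps. The electronic energies contain no zero-point energy, and a hydrogen moves in this step.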